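Start with what sits around the reacting atoms in `[H]/N=[C:7](/C)[N@@H+:4](C)[O-:3]`. C7 is an imine carbon: it carries a double bond to a nitrogen that bears one hydrogen, a methyl group, and a single bond to N4. N4 is drawn with a positive charge and holds four partners: C7, a methyl group, a hydrogen and O3. O3 is drawn with a negative charge and is bonded to N4 alone. In the product `[H]/N=[C:7](/C)[O:3][NH:4]C` the oxygen stands between the two: C7 is joined to O3, O3 to N4, and N4 keeps its methyl group and its hydrogen while both formal charges are gone.

So the bookkeeping is short. C7-O3 forms and N4-C7 breaks, while the link from N4 to O3 stays in place throughout. The imine carbon slides from nitrogen onto the neighbouring oxygen, and at the saddle point the reacting atoms C7, N4 and O3 form a ring of three atoms.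

For somebody who wants to use such a number, the questions are practical. How high is the climb out of the reactant minimum? What do the other levels make of the same saddle point? How far does each one move the barrier?

A word on conventions comes before any energy: what follows is electronic energy at B3LYP-D3(BJ)/def2-SVP in the gas phase wherever nothing else is named, with each barrier counted from the minimum at the reactant end of the path.

The calculation gives the following for the climb: on the geometries optimised at B3LYP-D3(BJ)/def2-SVP, the saddle point's and those of the minima on both sides, the barrier in electronic energy above the minimum at the reactant end of the path in the gas phase comes to 16.2 kcal/mol at B3LYP-D3(BJ)/def2-SVP, 18.2 kcal/mol at M06-2X/def2-TZVP and 17.9 kcal/mol at ωB97M-V/def2-TZVP.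

What does the step give back once C7 sits on O3? At the geometry's own level the calculation gives a reaction energy of -30.0 kcal/mol in electronic energy between the minima at the two ends of the path at B3LYP-D3(BJ)/def2-SVP in the gas phase. The next level yields a reaction energy of -26.2 kcal/mol in electronic energy between the minima at the two ends of the path at M06-2X/def2-TZVP//B3LYP-D3(BJ)/def2-SVP in the gas phase. The third yields a reaction energy of -26.6 kcal/mol in electronic energy between the minima at the two ends of the path at ωB97M-V/def2-TZVP//B3LYP-D3(BJ)/def2-SVP in the gas phase.

Now the shifts in the barrier against the geometry's own level, taken in the same order. According to the calculation, in electronic energy in the gas phase, the change from B3LYP-D3(BJ)/def2-SVP to M06-2X/def2-TZVP//B3LYP-D3(BJ)/def2-SVP raises the barrier, counted from the minimum at the reactant end of the path, by 2.0 kcal/mol. For the remaining level, in electronic energy in the gas phase, the change from B3LYP-D3(BJ)/def2-SVP to ωB97M-V/def2-TZVP//B3LYP-D3(BJ)/def2-SVP raises the barrier, counted from the minimum at the reactant end of the path, by 1.7 kcal/mol.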